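In `C=[CH:5][CH:3](C)[OH:6].O=[C:7]=[NH:9]>>C[CH:3]=[O:6].C=[CH:5][C:7](=O)[NH2:9]`, the bonds to be made are C7-C5 and N9-H6, and the bonds to be broken are C3-C5 and O6-H6. In this step, as in every member of its class, a carbon-carbon bond forms, a hydrogen-nitrogen bond forms, a carbon-carbon bond breaks, a hydrogen-oxygen bond breaks, a carbon-oxygen single bond becomes a double bond and a carbon-nitrogen double bond becomes a single bond; the members are steps that start from two molecules, all from a public data set and recomputed here. The class takes in which changing bonds share an atom and leaves out all else in a structure; in size the members go up to 10 non-hydrogen atoms. The alcohol `C=[CH:5][CH:3](C)[OH:6]` is a secondary alcohol: C3 carries the hydroxyl group, made up of O6 and H6, as well as a methyl group and one hydrogen, and it is bonded to C5, a vinyl carbon that bears one hydrogen and a double bond to a terminal methylene carbon. The other molecule, isocyanic acid `[NH:9]=[C:7]=O`, has its carbon C7 doubly bonded both to an oxygen and to N9, and N9 bears one hydrogen of its own. Neither reactant carries a formal charge. H6 passes from O6 to N9, and the vinyl carbon C5 passes from C3 to C7. C3-O6 rises to a double bond, and C7-N9 drops to a single bond. At the saddle point the reacting atoms C3, O6, H6, N9, C7 and C5 form a ring of six atoms. New in the products are the carbonyl group of acetaldehyde, whose C3 now bears the methyl group, one hydrogen and the doubly bonded O6, and the carbon-carbon bond of acrylamide, whose C7 now bears the vinyl group, and whose N9 now bears two hydrogens. The two barriers told here count from the separated molecules; in this class two molecules meet at the saddle point; all at B3LYP-D3(BJ)/def2-SVP, geometries and harmonic frequencies too, as ideal gases at 298.15 K and 1 atm each. From electronic to Gibbs free energy a barrier adds three changes: zero-point energy, thermal enthalpy, and entropy times minus the temperature. This step's barrier is 41.0 kcal/mol in electronic energy and 52.2 kcal/mol in free energy: a correction of +11.2 kcal/mol. +12.9 kcal/mol is the entropy term by itself: where two molecules moved and turned freely, one unit does so at the saddle point, and the rest has become vibration. 129 of this class's steps give a median correction of +11.1 kcal/mol; their middle four fifths span +9.9 kcal/mol to +12.4 kcal/mol; the step told here lies inside that range. With 11.1 kcal/mol added, the electronic barrier met the barrier in free energy within 1.3 kcal/mol in at least four of five counted steps; the same serves for a further step of the class. Tried on this step: 41.0 kcal/mol and 11.1 kcal/mol add up to 52.1 kcal/mol; the calculation gives 52.2 kcal/mol: 0.1 kcal/mol off, inside the margin.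

How often such an estimate holds was counted on some computed cases of the class; for further cases it may hold less often.

On the same geometries the more reliable ωB97M-V/def2-TZVP gives this step an electronic barrier of 51.5 kcal/mol.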